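Which bond has to be made in `COC[C-:9]([N+:1]#[C:4]C)[C:3](C)=[O:5]>>COC[c:9]1[n:1][c:4](C)[o:5][c:3]1C`, which has to be broken, and which others change among the labelled atoms C3, C4, C9, N1 and O5?

The step drawn here, read from left to right, is a ring closure of a C-acyl nitrile ylide to an oxazole.

What is the reactant? It is an open chain with a formal plus charge on N1 and a formal minus charge on C9. N1 is joined by a triple bond to C4, which carries a methyl group. C9 carries a methoxymethyl group and is joined to C3, a ketone carbon with a methyl group and a double bond to O5.

What is the product? It is a neutral oxazole, a five-membered ring with no formal charges.

Which bonds change? C4-O5 forms, and this new bond closes the ring through C9, N1, C4, O5 and C3. No bond is lost outright. With the ring drawn in alternating bonds, C3-O5 drops to a single bond. C4-N1 drops to a double bond. C9-C3 rises to a double bond.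

Nothing was optimised in a solvent model: the gas-phase geometries are kept, and the energy in such a model is computed on them as they are; all barriers rest on electronic energies from B3LYP-D3(BJ)/def2-SVP; barriers are heights above the reactant at its lowest located minimum. This step's barrier is 2.2 kcal/mol in the gas phase and 2.9 kcal/mol in a conductor-like polarizable continuum model of toluene; that makes a shift of +0.7 kcal/mol. In the class as counted, 38 steps, the shift of the barrier has +0.6 kcal/mol as its median and +0.3 kcal/mol to +0.9 kcal/mol as the span of eight in ten; this step is one of the counted; it lies within that span. When a further step of the class is taken up, the class's rule gives that step's barrier in the conductor-like model of toluene as the one in the gas phase plus 0.6 kcal/mol; the margin that goes with the estimate is 0.3 kcal/mol (so far does the span reach from its median); no error of a continuum model is in that margin, only the spread of the shift. On the present step 2.2 kcal/mol plus 0.6 kcal/mol comes out at 2.8 kcal/mol; the calculation in the conductor-like model of toluene gives 2.9 kcal/mol, so that 0.1 kcal/mol lies between the two, inside the margin; the barrier in the gas phase, left as it is, lies 0.7 kcal/mol from the value computed in the conductor-like model of toluene.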